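`N#CC/[C:1]([CH2:7]C#N)=[O+:2]/[O-:6]>>N#CC/[C:1](=[CH:7]/C#N)[O:2][OH:6]`

`CC/[C:1]([CH2:7]C)=[O+:2]/[O-:6]>>CC/[C:1](=[CH:7]/C)[O:2][OH:6]`

As drawn, from left to right, either reaction is a 1,4-shift of a hydrogen from the syn alkyl group of a carbonyl oxide to its end oxygen.

The change between the two structures: the group on C7 is cyano in the cyano member and methyl in the methyl member. That group sits directly on C7, the carbon that gives up H7. Each reactant is a carbonyl oxide: C1 is double-bonded to O2, which carries the positive charge, and O2 is bonded to O6, the end oxygen, with the negative charge. Note to self: besides C7, C1 bears a methylene that carries the same group as C7 does, and this arm stays as it is in the product. In both members H7-C7 breaks and H7-O6 forms. C7-C1 rises to a double bond, and C1-O2 drops to a single bond. Each product is a neutral alkene with a hydroperoxide group on C1: O2 bonded to C1, the former H7 on O6. C7 keeps its group, cyano or methyl, on the new double bond.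

The barriers are told in electronic energy, in the gas phase; either member's barrier starts from the reactant at its lowest located minimum; no structure is optimised anew for either level: the geometries are those of B3LYP-D3(BJ)/def2-SVP; a gap is called only where it is larger than 1.0 kcal/mol.

For the cyano member the barrier at B3LYP-D3(BJ)/def2-SVP is 16.6 kcal/mol, for the methyl member it is 18.8 kcal/mol: the two lie 2.2 kcal/mol apart, and the cyano member has the lower barrier.

The cyano member comes to a barrier of 16.6 kcal/mol at ωB97M-V/def2-TZVP, the methyl member to one of 19.2 kcal/mol; between the two lies a gap of 2.6 kcal/mol, the cyano member being the lower.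

Set against B3LYP-D3(BJ)/def2-SVP, ωB97M-V/def2-TZVP moves the cyano member's barrier by 0.0 kcal/mol and the methyl member's by +0.4 kcal/mol; the methyl member's barrier less the cyano member's makes a gap of +2.2 kcal/mol before the change and of +2.6 kcal/mol after, a move of 0.4 kcal/mol.

Over 82 counted pairs, made of 38 reactions of this class, barriers move by 0.4 kcal/mol in the median, gaps by 0.7 kcal/mol, each taken without its sign; in eight of ten pairs the gap moves by 1.2 kcal/mol at most; 54 of the pairs have a gap that is called at B3LYP-D3(BJ)/def2-SVP: at ωB97M-V/def2-TZVP the order is kept in 50 of these, turned round in none and too close to call in 4; this pair is among those counted.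

If a further pair of this class is in question, the gap at B3LYP-D3(BJ)/def2-SVP stands for the gap at ωB97M-V/def2-TZVP, give or take 1.2 kcal/mol in eight cases of ten; a barrier by itself moves by 0.4 kcal/mol in the median, no further than a gap (0.7 kcal/mol); how true either level is lies outside these numbers.

Worked on this pair: a move of 0.4 kcal/mol, within the 1.2 kcal/mol that eight of ten keep; the cyano member has the lower barrier at B3LYP-D3(BJ)/def2-SVP and at ωB97M-V/def2-TZVP alike: the order holds.

How often such an estimate holds was counted on some computed cases of the class; for further cases it may hold less often.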